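Reading the drawing first, `C[S@:5](=[O:6])[S:8][CH2:3]c1cc(F)cc(F)c1>>C[S:5][OH:6].Fc1cc(F)cc([CH:3]=[S:8])c1`: on the left, S5 carries a methyl group and a double bond to O6, and it is a stereocentre as drawn. Its third bond goes to S8. S8 links on to C3, a benzylic methylene carbon, and the ring on C3 is a phenyl ring with two fluorines, both meta to C3. H3 is one of the two hydrogens on C3.

The step drawn here, read from left to right, is a syn elimination of a thiosulfinate over five centres, giving a thiocarbonyl compound and a sulfenic acid.

Now the bonds, one at a time. H3 passes from C3 to O6: H3-O6 forms and H3-C3 breaks. S8-S5 breaks too, and that cut separates the two products. C3-S8 rises to a double bond. S5-O6 drops to a single bond. At the saddle point the reacting atoms H3, C3, S8, S5 and O6 form a ring of five atoms. On the right, the sulfenic acid carries the methyl group on S5, and O6 bears the former H3. The thiocarbonyl compound is a thioaldehyde, with one hydrogen and the fluorinated ring on C3.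

The level is B3LYP-D3(BJ)/def2-SVP throughout, and the kind of energy is electronic; a solvent model enters by single points alone, on the geometries optimised in the gas phase; the zero of every barrier is the reactant at its lowest located minimum. This step's barrier stands at 15.1 kcal/mol in a conductor-like polarizable continuum model of acetonitrile and at 14.6 kcal/mol in the SMD (solvation model based on density) continuum model of acetonitrile: a change of -0.5 kcal/mol. In the class as counted, 89 steps, the median of the shifts is -0.5 kcal/mol, and -0.7 kcal/mol to -0.3 kcal/mol is the span of eight in ten; this step is one of the counted; it lies within that span. With a further step of the class in view, its barrier in the conductor-like model of acetonitrile less 0.5 kcal/mol stands for the one in the SMD model of acetonitrile, plus or minus 0.2 kcal/mol (so far does the span reach from its median); the margin is on the shift alone, not on how true either model is. For the step at hand, 15.1 kcal/mol less 0.5 kcal/mol gives 14.6 kcal/mol, the very value computed in the SMD model of acetonitrile, to the tenth; had nothing been taken off, 0.5 kcal/mol would lie between the two. Oxidised sulfur needs a larger basis than def2-SVP. On the same geometries the more reliable ωB97M-V/def2-TZVP puts this step's gas-phase barrier 10.1 kcal/mol higher than B3LYP-D3(BJ)/def2-SVP does.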